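Read the groups at the reacting atoms straight off the drawing: `C/[N+:6]([CH2-:1])=[CH:9]/C#N.C[C:3]#[C:7]C(F)(F)F>>C[N:6]1[CH2:1][C:7](C(F)(F)F)=[C:3](C)[C@H:9]1C#N`. As drawn, from left to right, this step is a 1,3-dipolar cycloaddition of an azomethine ylide to an alkyne. What do you see on the ylide, `C/[N+:6]([CH2-:1])=[CH:9]/C#N`? C1 is a methylene end with the formal negative charge, N6 has the formal positive charge and a methyl group, and C9, double-bonded to N6, bears one hydrogen and a cyano group. And on the alkyne, `C[C:3]#[C:7]C(F)(F)F`? C3 bears a methyl group, C7 bears a trifluoromethyl group, and a triple bond joins the two. Which bonds must you make? Two of them: C9-C3 forms between the cyano-bearing carbon and the methyl-bearing alkyne carbon, and C1-C7 forms between the methylene end and the trifluoromethyl-bearing alkyne carbon. C3-C7 drops to a double bond, and N6-C9 drops to a single bond. What is new in the product, `C[C:3]1=[C:7](C(F)(F)F)[CH2:1][N:6](C)[C@@H:9]1C#N`? You now have an uncharged five-membered ring through N6, C1, C7, C3 and C9, and C9 has become a stereocentre, bearing hydrogen, the cyano group, N6 and C3. Electronic energies in the gas phase, barriers from the complex of the two partners; both levels on geometries from B3LYP-D3(BJ)/def2-SVP. The barrier of this step: 7.1 kcal/mol at M06-2X/def2-TZVP; 7.2 kcal/mol at ωB97M-V/def2-TZVP; the move, +0.1 kcal/mol. Eight of ten of the 37 steps of its class computed alike show a move between -0.8 kcal/mol and -0.1 kcal/mol, with a median of -0.3 kcal/mol: this step lies over the upper end of that span. The class's median move, -0.3 kcal/mol, is slight, and the allowance is what counts; on a next step computed alike the M06-2X/def2-TZVP barrier and the class's median together estimate the barrier that ωB97M-V/def2-TZVP would give, allowance 0.5 kcal/mol: in eight of ten cases or more a counted step stayed within the allowance. Before anything is added, this step's two barriers stand 0.1 kcal/mol apart; after the median is added the sum, 6.8 kcal/mol, stands 0.4 kcal/mol away, within the allowance; on this step the median added makes the miss larger, not smaller; that allowance is the span's longer side from the median: a step can lie beyond the end nearer the median and within the allowance. This step is itself among the 37 steps counted.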